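Student: Here is a step, `C[BH-:1](C)[O+:4]=[CH:7]C1CCC1>>C[B:1](C)[O:4][CH2:7]C1CCC1`; how high is its barrier, and what does its transition state look like?

Tutor: Start with what the forecaster could see: the structures, the bonds that change, the level, the medium and the question asked. It could see no number from the calculation. As drawn, from left to right, this step is a hydride shift from boron to carbon in the Lewis adduct of a borane and a carbonyl compound. On the left, B1 bears two methyl groups and H1 and has the formal negative charge. O4 is bonded to B1, is doubly bonded to C7 and has the formal positive charge. C7 carries the cyclobutyl ring. On the right, the former H1 is bonded to C7, and O4 is singly bonded to both B1 and C7. So H1-C7 forms, B1-H1 breaks, and C7-O4 drops to a single bond.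

From these structures one would expect the positive oxygen to make C7 strongly electrophilic. The forecaster reasoned that the hydride on B1 should migrate directly to that carbon. The forecaster argued that the product would gain a strong carbon-hydrogen bond and a neutral boron-oxygen single bond, so the step should be strongly downhill. Such a step should have a transition state resembling the reactant, with B1-H1 modestly stretched and H1-C7 still long. The forecaster thought that bending the hydride toward C7 would add some cost to the barrier. The forecaster concluded that the transition state should be early, and it guessed one value for the barrier and one length for each of B1-H1 and H1-C7.

Now we can turn to the calculation. Unless something else is named, an energy here is an electronic energy at B3LYP-D3(BJ)/def2-TZVP on geometries from B3LYP-D3(BJ)/def2-SVP in the gas phase, and a barrier is counted from the reactant at its lowest located minimum. Across the whole step it has a reaction energy in electronic energy between the separate, relaxed molecules of the two sides at B3LYP-D3(BJ)/def2-TZVP//B3LYP-D3(BJ)/def2-SVP in the gas phase that comes to -43.6 kcal/mol. The climb itself comes out as a barrier of 11.5 kcal/mol in electronic energy above the reactant at its lowest located minimum at B3LYP-D3(BJ)/def2-TZVP//B3LYP-D3(BJ)/def2-SVP in the gas phase. The blind forecast of 9.0 kcal/mol for the barrier in electronic energy above the reactant at its lowest located minimum at B3LYP-D3(BJ)/def2-TZVP//B3LYP-D3(BJ)/def2-SVP in the gas phase was 2.5 kcal/mol too low.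

The optimised saddle point has a single imaginary frequency of 328i cm-1, and along the path the bonds change in one stage. Take the bond that breaks: the path opens with B1-H1 measuring 1.23 Å at the reactant end of the path, and the saddle point has B1-H1 measuring 1.26 Å at the transition state. The forecast of 1.32 Å for B1-H1 was 0.06 Å too long, which counts as a hit. For the bond that forms, the saddle point has H1-C7 measuring 1.92 Å. The forecast of 1.55 Å for H1-C7 was 0.37 Å too short. Further on comes H1-C7 measuring 1.10 Å at the product end of the path. As for the motion across the saddle point, of the stretching of the two forming and breaking bonds in the imaginary mode, H1-C7 makes up 98%.

Next, let us see how the electrons are shared. By bond order is meant the Wiberg bond order in the IAO basis, by charge the IAO charge, at B3LYP-D3(BJ)/def2-SVP. The saddle point shows H1-C7 with a bond order of 0.10 at the transition state and B1-H1 with a bond order of 0.80. Beside them stand C7-O4 with a bond order of 1.51 and B1-O4 with a bond order of 0.41. For the migrating atom, the calculation goes from H1 with a charge of -0.07 e at the reactant end of the path to H1 with a charge of -0.02 e at the transition state. Its boron partner shows B1 with a charge of 0.08 e at the reactant end of the path, then B1 with a charge of 0.16 e at the transition state.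

How far have the bonds come? H1-C7 has covered 10% of the way to its product bond order. Likewise, B1-H1 has covered 16% of the way to its product bond order. The two forming and breaking bonds have made 13% of their change in bond order on average. The calculation also assigns a synchronicity of 0.78 at the transition state. The blind forecast that the transition state would be early holds: the transition state is early.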